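`C[c:5]1[n:4][n:9](-c2cccc(Br)c2)[c:3](=O)[o:2]1`

C5-O2 and N9-C3 are the two bonds at stake in `C[c:5]1[n:4][n:9](-c2cccc(Br)c2)[c:3](=O)[o:2]1>>C[C:5]#[N+:4][N-:9]c1cccc(Br)c1.O=[C:3]=[O:2]`. As drawn, from left to right, this step is a loss of carbon dioxide from a 1,3,4-oxadiazol-2(3H)-one to a nitrile imine.

What is the reactant? It is a five-membered ring running O2, C3, N9, N4, C5 and back to O2. C3 carries an exocyclic oxygen as a carbonyl group. C5 carries a methyl group. N9 carries a phenyl ring with a bromine atom meta to the point of attachment.

Which bonds change? C5-O2 breaks and N9-C3 breaks, and no new bond forms between separate atoms. C3-O2 rises to a double bond.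

What does each product contain? C3 and O2 leave with the exocyclic oxygen as carbon dioxide, `O=[C:3]=[O:2]`, a linear unit with C3 at its centre. The nitrile imine `C[C:5]#[N+:4][N-:9]c1cccc(Br)c1` is an open chain of C5, N4 and N9. C5-N4 is drawn there as a triple bond. N4 bears a formal positive charge, and N9 bears a formal negative charge.

As its zero a barrier has the reactant at its lowest located minimum; the barriers told here are electronic energies, all at B3LYP-D3(BJ)/def2-SVP; no structure was relaxed in a solvent model: each such model acts on the gas-phase geometries as they are. For this step the calculation gives a barrier of 49.7 kcal/mol in a conductor-like polarizable continuum model of acetonitrile and of 49.9 kcal/mol in the SMD (solvation model based on density) continuum model of acetonitrile: the change of model shifts the barrier by +0.2 kcal/mol. Looking at all 111 counted steps of this class, eight of ten shifts lie from +0.2 kcal/mol to +0.8 kcal/mol, around a median of +0.5 kcal/mol; this step, itself counted, lies at the lower edge of that span. With a further step of the class in view, add 0.5 kcal/mol to its barrier in the conductor-like model of acetonitrile to estimate the one in the SMD model of acetonitrile, the margin being 0.3 kcal/mol, the farthest that the span runs from its median; the margin tells how well the one model's barrier can stand in for the other's, nothing on either model's accuracy; with 0.3 kcal/mol of margin on 0.5 kcal/mol, eight cases of ten share the sign of the shift, while its size runs from +0.2 kcal/mol to +0.8 kcal/mol. With this step's own numbers the rule reads 49.7 kcal/mol plus 0.5 kcal/mol, or 50.2 kcal/mol, and the calculation in the SMD model of acetonitrile has 49.9 kcal/mol; the gap, 0.3 kcal/mol, lies inside the margin; the barrier in the conductor-like model of acetonitrile, left as it is, lies 0.2 kcal/mol from the value computed in the SMD model of acetonitrile: nearer than the rule's estimate.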